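The forecaster could see two structures and the bonds that change between them, and it could see no number of the calculation. The reaction as drawn is `C[CH2:8]/[N+:5]([O-:6])=[N:1]\O>>C[CH2:8][N:1](O)[N:5]=[O:6]`. In the reactant C8, the methylene carbon of the ethyl group, is bonded to N5. N5 carries the formal positive charge, holds O6 as an oxide and is double-bonded to N1, which bears the hydroxyl group. In the product C8 is bonded to N1, which keeps its hydroxyl group, the two nitrogens share a single bond and N5 is double-bonded to O6. So C8-N1 forms, C8-N5 breaks and N5-O6 rises to a double bond. The ethyl group thus passes from one nitrogen to the other.

The forecaster pictured C8 bridging both nitrogens at the transition state. It reasoned that such a saturated carbon would have neither a lone pair nor a pi system with which to hold both partners at once. The forecaster argued that the two nitrogens would stand close together and that the orbital phase across the bridge would oppose a concerted suprafacial path with retention. The forecaster judged that the adjacent methyl group would give C8 only limited help with any charge in the bridge. Oxygen on both sides might let the nitrogens hold the carbon loosely, but the forecaster thought that this would leave the cost of the bridge untouched. The forecaster concluded that this cost would fix the barrier. The forecaster assumed that reactant and product would lie at comparable energy. It reasoned that the transition state should then stand roughly midway and be central, with C8 almost equidistant from the two nitrogens. The forecaster inferred both lengths from the separation of the nitrogens in the bridge. C8-N5 should stay slightly shorter than C8-N1, since the old bond was expected to keep a little more bond character.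

Energies come next, and what follows is electronic energy at ωB97M-V/def2-TZVP on geometries from B3LYP-D3(BJ)/def2-SVP in the gas phase wherever nothing else is named, with each barrier counted from the minimum at the reactant end of the path. The path runs in one stage. The climb from the reactant is a barrier in electronic energy above the minimum at the reactant end of the path at ωB97M-V/def2-TZVP//B3LYP-D3(BJ)/def2-SVP in the gas phase that comes to 63.4 kcal/mol. The blind forecast of 45.0 kcal/mol for the barrier in electronic energy above the minimum at the reactant end of the path at ωB97M-V/def2-TZVP//B3LYP-D3(BJ)/def2-SVP in the gas phase lies 18.4 kcal/mol under the calculated value. The step as a whole carries a -1.6 kcal/mol reaction energy in electronic energy between the minima at the two ends of the path at ωB97M-V/def2-TZVP//B3LYP-D3(BJ)/def2-SVP in the gas phase.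

The saddle point itself has a single imaginary frequency of 565i cm-1. The path ends with C8-N1 measuring 1.46 Å at the product end of the path, and the saddle point has C8-N1 measuring 2.30 Å at the transition state. The forecast of 2.10 Å for C8-N1 is 0.20 Å shorter than the calculated value. On the side of the bond that breaks, the path begins with C8-N5 measuring 1.50 Å at the reactant end of the path, and the saddle point has C8-N5 measuring 2.06 Å at the transition state. The forecast of 2.02 Å for C8-N5 is 0.04 Å shorter than the calculated value and counts as a hit.

Electrons and bond strengths complete the account of this geometry, and the bond orders are of Wiberg's kind, in the IAO basis and the charges are IAO charges, at B3LYP-D3(BJ)/def2-SVP. The nitrogen that loses the carbon pairs N5 with a charge of 0.38 e at the reactant end of the path with N5 with a charge of 0.11 e at the transition state. The nitrogen that receives it pairs N1 with a charge of -0.09 e at the reactant end of the path with N1 with a charge of 0.00 e at the transition state. The migrating carbon pairs C8 with a charge of -0.17 e at the reactant end of the path with C8 with a charge of -0.13 e at the transition state. The saddle point has C8-N1 with a bond order of 0.28, C8-N5 with a bond order of 0.36 and N5-O6 with a bond order of 1.51. C8-N1 has made 26% of its change in bond order, and C8-N5 has made 62% of its change in bond order. C8-N5 is further along than C8-N1 at the transition state. Of the stretching of the two forming and breaking bonds in the imaginary mode, C8-N5 makes up 59%. The two bonds share a synchronicity of 0.59 at the transition state. On average the two forming and breaking bonds stand at 44% of their change in bond order at the transition state. The blind forecast that the transition state would be central holds: this is a central transition state.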